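A: In `C[Si:8](C)(C)[C@H:4]1[CH:6]=[CH:7][C:9](c2ccco2)=[CH:5]1>>C[Si:8](C)(C)[C@@H:6]1[CH:4]=[CH:5][C:9](c2ccco2)=[CH:7]1` one bond has to be made, Si8-C6, and one has to be broken, Si8-C4.

B: Where do those two carbons sit?

A: Both belong to a five-membered carbon ring, a cyclopentadiene, and C4 and C6 are direct neighbours in it. In the reactant C4 is the one saturated ring carbon, carrying the trimethylsilyl group and one hydrogen.

B: So the trimethylsilyl group passes from C4 to the adjacent C6, and what becomes of the hydrogens?

A: Each of the two carbons keeps its own hydrogen on both sides of the arrow, and only silicon changes its partner.

B: C6 starts out doubly bonded to C7, so what happens to the double bonds of the ring?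

A: C6-C7 drops to a single bond and C9-C5 drops to a single bond. C4-C5 rises to a double bond and C7-C9 rises to a double bond. The two double bonds of the ring thus stand at new places, and C6 is the saturated ring carbon of the product.

B: And the furyl group?

A: It stays on C9, which is bonded to C5 and C7 on both sides of the arrow and to neither C4 nor C6.

B: Then C5 lies between C4 and C9 in the reactant, and C7 lies between C6 and C9 in the product.

A: Yes, and the plain structures differ only in the stereo mark at the carbon that bears silicon, so the product is the mirror image of the reactant.

B: How high is the barrier to that passage?

A: No structure was relaxed in a solvent: each number there rests on single points at the gas-phase geometries and is set against the gas phase; energies are electronic, at B3LYP-D3(BJ)/def2-SVP, the barrier counted from the minimum at the reactant end of the path; 0.5 kcal/mol or less counts as about the same. The calculation finds a barrier of 14.7 kcal/mol in the gas phase.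

B: C4 and C6 are the two ring carbons that trade the silicon.

A: Acetonitrile lowers the barrier by 0.5 kcal/mol in the conductor-like model and lowers it by 0.7 kcal/mol in SMD: the first counts as about the same as in the gas phase.

B: The trimethylsilyl group keeps its three methyl groups on both sides of the arrow.

A: Toluene lowers the barrier by 0.2 kcal/mol in the conductor-like model and lowers it by 0.2 kcal/mol in SMD: both count as about the same as in the gas phase. In the conductor-like model the barrier comes out about the same in acetonitrile and in toluene: 0.3 kcal/mol apart.

B: The charges are IAO charges. The labelled atoms as drawn are the silicon Si8 and the ring carbons C4, C5, C6, C7 and C9, and at them Si8-C6 forms, Si8-C4 breaks, C4-C5 and C7-C9 rise to double bonds, and C6-C7 and C9-C5 drop to single bonds.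

A: The labelled atoms bear about as much charge, whatever its sign, at the transition state as at the reactant end of the path. In every 100 steps computed alike whose labelled atoms bear about as much charge, signs aside, at the transition state, acetonitrile in the conductor-like model lowers the barrier in 46, raises it in 18 and leaves it about the same in 36: this step belongs to the 36 with about the same barrier; in SMD acetonitrile lowers this step's barrier.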